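`c1[c:9]([OH:5])[c:11]([cH:7]c(c1O)Cl)-[c:1]1[c:2]([c:4](C(=O)NCC)n[o:8]1)-[c:6]1[cH:10]cc(cc1)OC`

The core is a five-membered isoxazole ring. C1 carries a benzene ring bearing chlorine and hydroxy groups, joined through C11-C1, and C2 carries a methoxyphenyl ring, joined through C2-C6, while C4 bears an ethyl amide.

`c1[c:9]([OH:5])[c:11]([cH:7]c(c1O)Cl)-[c:1]1[c:2]([c:4](C(=O)NCC)n[o:8]1)-[c:6]1[cH:10]cc(cc1)OC`

The part that moves is the C11-C1 bond. What happens here is a biaryl-type turn through the plane. Around C11-C1, C7 bears a hydrogen, C9 bears a hydroxy group, O8 is bare and C2 bears an aryl ring. At the transition state C9 faces O8 and C7 faces C2. Both energies and geometries were taken from a neural network potential named OrbMol v2.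

The forecaster saw only the hydroxy side of the benzene ring as substituted and took the crossing with O5 beside O8 as the favourable one. The hydroxy hydrogen seemed able to lean toward O8 for a weak contact, though that ring oxygen looked like a poor acceptor, and overlap between the rings added some pull toward the plane. Against that, the methoxyphenyl ring had to stand well out of the isoxazole plane, leaving H7 pressed against C2 and C6. The wide outer angles of the five-membered ring appeared to relieve much of that pressure, but the forecaster judged that the rest pushed the benzene ring a moderate way out of plane, with the contact at O8 limiting the twist. That pointed to a shallow double well, with minima on either side of the flat form. Passing through the plane seemed to cost little, and the forecaster put the barrier far below that of the crossing with O5 on the aryl side.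

The calculation then traced the path across the plane. The potential stands in for ωB97M-V in def2-TZVPD. The twist of one ring against the other is about 50° in the form it leaves, 0° at the saddle and about 50° in the form it reaches. The torsion C9-C11-C1-C2 is 180° at the saddle. Where C9 passes O8, the nearest approach is O5···O8 at 2.57 Å; where C7 passes C2, the nearest approach is H7···C6 at 2.35 Å. A second flat form, C9 beside C2, was left out. A turn about C2-C6 comes with the motion. C11-C1 is 1.47 Å at all three points. The angle C11-C1-C2 is 131° in the form it leaves, 133° at the saddle point and 131° in the form it reaches. Gas-phase electronic energy is meant, measured from the starting form. The path climbs to a saddle point 2.9 kcal/mol above the start. The path started from a single starting conformer. The end lies at 0.1 kcal/mol against the start, which counts as level. The forecast can now be scored. For the barrier the guess was 1.0 kcal/mol, 1.9 kcal/mol too low. For the twist at the start the guess was 30°, about 20° too narrow.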